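Bonds to make and break in `O=C1CC[N+:3](=[CH2:5])[N-:4]1.CC[C:6](C)=[CH2:2]>>CC[C@@:6]1(C)[N:4]2C(=O)CC[N:3]2[CH2:5][CH2:2]1`: C5-C2 and N4-C6 form, and no bond breaks outright.

As drawn, from left to right, this step is a 1,3-dipolar cycloaddition of an azomethine imine to an alkene.

Reminder to self on the azomethine imine: it's a five-membered ring of N3, N4, two methylene carbons and a carbonyl carbon, and that carbonyl carbon sits directly on N4. N3 is the dipole's middle atom and carries the positive charge, with its double bond running out of the ring to the methylene carbon C5. N4 carries the negative charge. The alkene is terminal: C2 is its methylene end, and C6 bears a methyl and an ethyl group. C5-N3 drops to a single bond, and C2-C6 drops to a single bond. New in the product is a second five-membered ring, made of N3, N4, C6, C2 and C5 and fused to the old ring along the nitrogen-nitrogen bond. Both formal charges are gone, and C6 is now a quaternary stereocentre bearing N4, C2, the methyl and the ethyl group.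

On geometries from B3LYP-D3(BJ)/def2-SVP throughout: electronic energies in the gas phase, with barriers from the separated molecules. -9.9 kcal/mol: by so much this step's barrier moves from B3LYP/def2-SVP, 13.0 kcal/mol, to B3LYP-D3(BJ)/def2-SVP, 3.1 kcal/mol. Eight of ten of the 339 steps of its class computed alike show a move between -10.8 kcal/mol and -8.3 kcal/mol, with a median of -9.6 kcal/mol: this step lies inside that span. The B3LYP-D3(BJ)/def2-SVP barrier of a next step computed alike is estimated from its B3LYP/def2-SVP barrier by adding the class's median, and 1.3 kcal/mol is the allowance: no fewer than eight of ten counted steps lay within the allowance. With nothing added this step's barriers at B3LYP/def2-SVP and at B3LYP-D3(BJ)/def2-SVP lie 9.9 kcal/mol apart; the sum comes to 3.4 kcal/mol with the median, 0.3 kcal/mol away: within the allowance. This step is one of the 339 steps counted.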